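Here is the case on the board; as you read it, note which groups sit on the reacting atoms and beside them: `C[B:2](C)[C@H:9]1[CH:3]=[CH:7][CH:5]=[C:4]1C1CC1>>C[B:2](C)[C@@:4]1(C2CC2)[CH:9]=[CH:3][CH:7]=[CH:5]1`. As drawn, from left to right, this step is a [1,5]-sigmatropic shift of a boryl group around a cyclopentadiene ring. What do you see on the left? You see a ring of five carbons, C9, C3, C7, C5 and C4, and hanging on it a boron, B2, that bears two methyl groups. Where is that boron attached? It sits on C9, the one saturated atom of the ring, and C9 also carries a hydrogen. Which atoms flank C9 in the ring? C3 lies on one side and C4 on the other. C3, C7 and C5 each carry one hydrogen, while C4 has none and bears a cyclopropyl group. The ring's two double bonds, as drawn, are C3-C7 and C4-C5, and C5-C7 joins them as a single bond.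

Now, which bonds change? At the boron, B2-C4 forms and B2-C9 breaks, so the boron ends up on the neighbouring ring carbon, the one with the cyclopropyl group. And in the ring? C9-C3 rises to a double bond, and so does C5-C7, while C4-C5 drops to a single bond and C7-C3 drops to a single bond. What stays untouched? Both methyl groups stay on the boron, the three-membered ring of the cyclopropyl group keeps all its bonds, and every hydrogen stays on its carbon. In the product, C4 is the saturated ring atom and bears both the boron and the cyclopropyl group, and C9 bears its hydrogen alone.

Gas phase, electronic energies, barriers from the reactant at its lowest located minimum; the geometries come from B3LYP-D3(BJ)/def2-SVP. This step's barrier reads 9.7 kcal/mol at B3LYP/def2-SVP and 9.7 kcal/mol at B3LYP-D3(BJ)/def2-SVP, a move by 0.0 kcal/mol. Its class, 38 steps computed alike, has a median of +0.1 kcal/mol for that change, with eight of ten from -0.9 kcal/mol to +0.8 kcal/mol: this step lies inside that span. Between B3LYP/def2-SVP and B3LYP-D3(BJ)/def2-SVP the class's median move is small, +0.1 kcal/mol: on a next step of this class computed alike it is the allowance that counts: 1.0 kcal/mol around the barrier at B3LYP/def2-SVP with the median added, as in eight of ten or more of these steps. For this step the sum is 9.8 kcal/mol and the barrier at B3LYP-D3(BJ)/def2-SVP 9.7 kcal/mol: 0.1 kcal/mol apart, within the allowance; with nothing added the two barriers lie 0.0 kcal/mol apart; this step is one of the 38 steps counted.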